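Let us start with what the drawing alone tells you, so read the reaction with me: `N#C[C:2]#[N+:3][N-:4]c1ccccc1.C1C[C:8](=[O:7])C1>>N#C[C:2]1=[N:3][N:4](c2ccccc2)[C:8]2(CCC2)[O:7]1`. On the left you have a chain of three atoms, C2, N3 and N4. C2 carries a cyano group, and that is its only substituent. N3 carries no substituent at all: it stands between C2 and N4, with a triple bond to C2 and a positive formal charge. N4 carries a phenyl ring and a negative formal charge.

Now the second partner. It is a four-membered ring of carbon atoms with one carbonyl group. C8 is the carbonyl carbon, with two ring methylene groups next to it, and O7 is the carbonyl oxygen, joined to C8 by a double bond.

Compare the right-hand side. Two bonds form, C2-O7 and N4-C8, while C2-N3 drops to a double bond and O7-C8 drops to a single bond. The new bonds go to C2 and N4, the two outer atoms of the chain, and N3 forms no new bond. Neither the cyano group nor the phenyl ring gains a new bond. The drawn product holds a new five-membered ring beside the four-membered one. Its atoms are C2, N3, N4, C8 and O7, and C8 belongs to both rings. Keep those labels in front of you as we go.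

As drawn, from left to right, this step is a 1,3-dipolar cycloaddition of a nitrile imine to a carbonyl group.

We need two conventions for the walk along the path. For what comes, charges are IAO charges and bond orders are Wiberg bond orders in the IAO basis. Energies are given in electronic energy at B3LYP-D3(BJ)/def2-SVP in the gas phase and a barrier is counted from the complex of the two partners, unless something else is named. The path runs in one stage.

Now put your eye on C2 and O7, and on N4 and C8. At 2% of the stretch of the path in which the bonds change, the electronic energy at B3LYP-D3(BJ)/def2-SVP in the gas phase is 9.2 kcal/mol above the complex of the two partners, with C2-O7 at 2.35 Å (bond order 0.06), N4-C8 at 2.59 Å (0.05).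

Where does the transition state lie? The transition state comes at 32% of the stretch of the path in which the bonds change. How far have the two forming bonds come there? Early or late is judged here by the bond orders: on average the two forming bonds have come 27% of their way at the transition state (early under 40%, late over 60%), which makes it early; the place on the way, in per cent of the stretch, is a second measure. How high is the barrier? The calculation gives a barrier of 15.2 kcal/mol at B3LYP-D3(BJ)/def2-SVP in the gas phase, in electronic energy, above the complex of the two partners. Beside it stands a barrier of 15.2 kcal/mol at ωB97M-V/def2-TZVP//B3LYP-D3(BJ)/def2-SVP in the gas phase, in electronic energy, above the complex of the two partners.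

Go back to C2-O7 and N4-C8 at that point. At 32% of the stretch of the path in which the bonds change, the electronic energy at B3LYP-D3(BJ)/def2-SVP in the gas phase is 15.2 kcal/mol above the complex of the two partners, with C2-O7 at 1.92 Å (bond order 0.34), N4-C8 at 2.35 Å (0.20).

The point at 32% of that stretch is not the path's end: its energy stands 50.7 kcal/mol above the minimum at the product end of the path. The calculation gives a -35.5 kcal/mol reaction energy at B3LYP-D3(BJ)/def2-SVP in the gas phase, in electronic energy, between the minima at the two ends of the path. With the geometries unchanged, a better level, ωB97M-V/def2-TZVP, gives this step a reaction energy of -44.8 kcal/mol.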